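`C/[N+:5]([O-:1])=[CH:7]/c1ccccc1F.C/[CH:3]=[CH:8]/C=O`

Two bonds have to be made in this step, C7-C8 and O1-C3, and the drawing that says so is `C/[N+:5]([O-:1])=[CH:7]/c1ccccc1F.C/[CH:3]=[CH:8]/C=O>>C[N:5]1[O:1][C@@H:3](C)[C@H:8](C=O)[C@@H:7]1c1ccccc1F`. Nothing is cut outright on the way across: C7-N5 drops to a single bond, and C8-C3 drops to a single bond. The step drawn here, read from left to right, is a 1,3-dipolar cycloaddition of a nitrone to an alkene.

Take the partners one at a time. In the nitrone `C/[N+:5]([O-:1])=[CH:7]/c1ccccc1F`, N5 carries a methyl group and the formal positive charge, O1 carries the formal negative charge, and C7 carries one hydrogen and a benzene ring with a fluorine next to the point of attachment. The other partner, `C/[CH:3]=[CH:8]/C=O`, is an alkene with two different ends: C3 carries a methyl group and C8 carries the formyl group. In the drawn product `C[C@@H:3]1[O:1][N:5](C)[C@@H:7](c2ccccc2F)[C@H:8]1C=O`, the new ring holds five atoms, O1, N5, C7, C8 and C3, with the methyl group on C3, the formyl group on C8, the fluorinated ring on C7 and the other methyl group on N5. As drawn, C3, C8 and C7 are all stereocentres. The transition state in this calculation is the exo one, and s-trans at the carbonyl group on C8.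

For the energies that come next, energies are given in electronic energy at B3LYP-D3(BJ)/def2-SVP in the gas phase and a barrier is counted from the complex of the two partners, unless something else is named. For the bonds, by bond order is meant the Wiberg bond order in the IAO basis, by charge the IAO charge.

Where do the pairs C7 and C8, O1 and C3 stand on the climb? In the calculation, once 27% of the stretch of the path in which the bonds change lies behind, the electronic energy at B3LYP-D3(BJ)/def2-SVP in the gas phase has come to 12.9 kcal/mol above the complex of the two partners; C7-C8 measures 2.58 Å (bond order 0.10), O1-C3 measures 2.19 Å (0.19).

With those same four atoms in view, where does the transition state lie? The transition state comes at 54% of the stretch of the path in which the bonds change.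

How high does the energy stand with C7, C8, O1 and C3 at that point? The step has a barrier that comes to 19.0 kcal/mol in electronic energy above the complex of the two partners at B3LYP-D3(BJ)/def2-SVP in the gas phase. A further calculation on the same structures gives a barrier that comes to 20.7 kcal/mol in electronic energy above the complex of the two partners at ωB97M-V/def2-TZVP//B3LYP-D3(BJ)/def2-SVP in the gas phase.

How far have C7-C8 and O1-C3 come between them at the transition state? At the transition state the two forming bonds stand, on average, at 44% of their change in bond order; under 40% counts as early and over 60% as late, so it is central; the per cent of the stretch measures something else, the place on the way. The path runs in one stage.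

What do C7-C8 and O1-C3 look like once the top is passed? In the computed path, once 98% of the stretch of the path in which the bonds change lies behind, the electronic energy at B3LYP-D3(BJ)/def2-SVP in the gas phase has come to 2.7 kcal/mol below the complex of the two partners; C7-C8 measures 1.70 Å (bond order 0.86), O1-C3 measures 1.48 Å (0.89). At 98% of that stretch the path is not yet at its end: the energy there lies 6.3 kcal/mol above the minimum at the product end of the path. The step as a whole comes with a -9.0 kcal/mol reaction energy in electronic energy between the minima at the two ends of the path at B3LYP-D3(BJ)/def2-SVP in the gas phase. With the geometries unchanged, a better level, ωB97M-V/def2-TZVP, gives this step a reaction energy of -18.2 kcal/mol.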